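What happens to a computed barrier on the way from electronic energy to free energy when a hydrogen is among the moving atoms?

Let us take two starting molecules and look before we count: `C1O[C@H]1/[C:10](=[N:5]/[OH:11])[CH3:8]` opens the first reaction and `C/[C:7](N=O)=[CH:14]\[NH2:13]` opens the second reaction.

The first molecule is an oxime. C10 is doubly bonded to N5, and N5 carries the hydroxyl group made of O11 and H11. C10 has two further neighbours. One is the methyl carbon C8, of whose three hydrogens H8 is the one that moves. The other is a carbon of an epoxide, a ring of three atoms with two carbons and one oxygen, and that carbon is a stereocentre.

What changes? C8-H8 breaks and O11-H11 breaks, and the two freed hydrogens join: H8-H11 forms. They leave as dihydrogen, `[H][H]`. The chain between them rearranges in the same step: C8-C10 rises to a double bond, C10-N5 drops to a single bond, and N5-O11 rises to a double bond. What stays is `C1O[C@H]1[C:10]([N:5]=[O:11])=[CH2:8]`, an alkene whose inner carbon C10 bears a nitroso group, with the epoxide drawn exactly as it was at the start. At the transition state the reacting atoms H8, C8, C10, N5, O11 and H11 form a ring of six atoms.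

The second molecule is an open chain. Its centre is the double bond from C7 to C14. C7 bears a methyl group and a nitroso group; C14 bears the hydrogen H14 and the amino group whose nitrogen is N13. Here C14-H14 breaks and C7-H14 forms, which moves the hydrogen from one carbon to its neighbour. C7-C14 drops to a single bond and N13-C14 rises to a double bond. The product is `C[CH:7](N=O)[C-:14]=[NH2+:13]`. In it C7 has four single bonds, C14 has no hydrogen and is drawn with a negative formal charge, and N13 is drawn with a positive one. At the saddle point C7, C14 and H14 form a ring, and N13 stands outside it.

Now set the drawings side by side. Each reaction breaks a bond from carbon to hydrogen, and each shifts double bonds along a chain that holds a nitrogen. A nitroso group appears in both, yet in different roles: the first reaction makes it from the oxime, while the second reaction has it from the start and leaves it alone. The first reaction also breaks a bond from oxygen to hydrogen, and its two hydrogens end bonded to each other in a molecule of their own; the hydrogen of the second reaction ends on carbon, inside the same molecule. The first reaction's structures are drawn without formal charges on either side; the second reaction's product carries two. The epoxide has no counterpart in the second molecule, and the amino group none in the first. The two differ in several ways at once.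

In terms of molecules counted and hydrogens moved, the first reaction turns one molecule into two, the second reaction one into one; in both a hydrogen is among the atoms whose bonds form or break.

Now your question can be put to the calculations. All barriers here stand at ωB97M-V/def2-TZVP on geometries from B3LYP-D3(BJ)/def2-SVP in the gas phase; each barrier is counted from the minimum at the reactant end of the path. Temperature 298.15 K; zero-point and thermal terms from a frequency calculation at B3LYP-D3(BJ)/def2-SVP. Each barrier is told in five kinds of energy.

For the first reaction, in kcal/mol: 73.7 in electronic energy, 68.5 with zero-point energy, 68.0 as an enthalpy, 69.4 as a free energy (harmonic, 1 atm), 69.2 as a free energy (low modes after Grimme, 1 M). From electronic energy to free energy, the second reaction's barrier in kcal/mol reads 68.8 (electronic energy), 65.4 (zero-point energy added), 65.2 (enthalpy), 65.5 (free energy, harmonic, 1 atm), 65.5 (free energy, low modes after Grimme, 1 M).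

Two remarks belong to the closing entry of each list. Moving the standard state from 1 atm to 1 M leaves both free-energy barriers as they are: in each reaction one species goes in and one saddle point comes out. Apart from the standard state, the last step moves the first reaction's barrier by -0.2 and the second's by 0.0 kcal/mol: the low modes' treatment after Grimme.

For the departure of dihydrogen from the oxime set beside the hydrogen shift in the amino alkene, the first reaction's barrier is the higher in both: by 4.9 kcal/mol in electronic energy and by 3.7 kcal/mol in free energy (low modes after Grimme, 1 M), a gap narrower by 1.2 kcal/mol. The oxime reaction has relatives among the calculations: among the 688 reactions in which one molecule ends as more, with a hydrogen among the atoms whose bonds form or break, whose changing bonds close a ring of six, the zero-point step has a median of -4.4 and its first and last tenth at -5.8 and -2.9 kcal/mol: the first reaction's, -5.2 kcal/mol, lies between these two tenths. The shift of a hydrogen from carbon to carbon has relatives too: among the 554 reactions in which one molecule stays one, where a hydrogen goes from carbon to carbon, the zero-point step has a median of -3.4 and its first and last tenth at -4.5 and -2.5 kcal/mol: the second reaction's, -3.4 kcal/mol, lies between these two tenths. Side by side, for the departing dihydrogen and the shifting hydrogen, adding zero-point energy moves the first reaction's barrier by -5.2 and the second reaction's by -3.4 kcal/mol: the first reaction's step is the lower by 1.8 kcal/mol. For the vibrations of the oxime and of the amino alkene, the first reaction has seven modes above 2,500 cm-1 in the reactant and six at the saddle point; the second has six and five; in both the first count equals the number of bonds to hydrogen atoms. For the dihydrogen departure and the hydrogen shift in turn, the modes above 2,500 cm-1 move the first reaction's barrier by -5.3 and the second's by -4.8 kcal/mol, about the same; all other modes together move them by +0.1 and +1.4 kcal/mol. Across pairs built like the oxime and the amino alkene, the zero-point step is the lower for the reaction whose molecule ends as more, as in 65 of 100 pairs of this kind.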